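Study note on one step: `COC(=O)[C:7]1=[C:8](CC#N)[CH2:1][C:3](=O)[O:6][CH2:9]1>>COC(=O)[C:7]([C:8](CC#N)=[CH2:1])=[CH2:9].O=[C:3]=[O:6]`.

The forecaster pictured the ring coming apart in one event, with both ring bonds lengthening in a single transition state, though to unequal degrees.

Before going on, I read the drawing myself. The reactant is a six-membered ring. Going round it, the atoms are C7, C8, C1, C3, O6 and C9. C7 carries the ester group, C8 carries the cyanomethyl group, and C3 is the carbonyl carbon of the ring. Two bonds break: C1-C3 and C9-O6. C3 and O6 leave as carbon dioxide, and O6-C3 rises to a double bond. C1-C8 and C7-C9 each rise to a double bond, and C8-C7 drops to a single bond.

The step drawn here, read from left to right, is a retro-hetero-Diels-Alder loss of carbon dioxide from a 3,6-dihydro-2-pyranone to a diene.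

Back to the forecast, barrier part. The forecaster reasoned that the cost of stretching two sigma bonds at once should set most of the barrier. It thought that a step like this would need strong heating. The forecaster argued that the ester group on C7 would end up conjugated with the new diene. It concluded that this conjugation should trim the barrier a little.

Then the lengths. The forecaster judged that C9-O6 should be the weaker and more polarizable of the two breaking bonds. It concluded that C9-O6 would be the more advanced at the saddle point, and that C1-C3 would trail slightly. The forecaster pictured both bonds as partly broken and the diene as partly formed, and it concluded that the transition state would be central.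

Now the calculation, energies to start with. Barriers are counted from the minimum at the reactant end of the path; unless something else is named they are given in electronic energy with zero-point energy, in the gas phase, at ωB97M-V/def2-TZVP//B3LYP-D3(BJ)/def2-SVP. The step as a whole comes with a -5.0 kcal/mol reaction energy in electronic energy with zero-point energy between the minima at the two ends of the path at ωB97M-V/def2-TZVP//B3LYP-D3(BJ)/def2-SVP in the gas phase. Two side checks are worth keeping for later. Going from the gas phase to a conductor-like polarizable continuum model of acetonitrile at B3LYP-D3(BJ)/def2-SVP, in electronic energy, lowers the barrier, counted from the reactant at its lowest located minimum, by 1.2 kcal/mol. Going from the gas phase to the SMD (solvation model based on density) continuum model of toluene at B3LYP-D3(BJ)/def2-SVP, in electronic energy, moves the barrier, counted from the reactant at its lowest located minimum, by 0.2 kcal/mol, which counts as about the same.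

Next, the height of the climb across the methods. Keeping the structures of the saddle point and of the minima on both sides as B3LYP-D3(BJ)/def2-SVP gave them, the barrier in electronic energy with zero-point energy above the minimum at the reactant end of the path in the gas phase is 39.1 kcal/mol at B3LYP-D3(BJ)/def2-SVP, 36.0 kcal/mol at B3LYP-D3(BJ)/def2-TZVP, 44.8 kcal/mol at M06-2X/def2-TZVP, 42.9 kcal/mol at ωB97X-D/6-311+G(d,p) and 43.7 kcal/mol at ωB97M-V/def2-TZVP. The blind forecast of 38.0 kcal/mol for the barrier in electronic energy with zero-point energy above the minimum at the reactant end of the path at ωB97M-V/def2-TZVP//B3LYP-D3(BJ)/def2-SVP in the gas phase was 5.7 kcal/mol too low.

On to the geometry of the saddle point, which carries a single imaginary frequency of 620i cm-1. The carbon-carbon ring bond starts with C1-C3 at 1.52 Å at the reactant end of the path and arrives at C1-C3 at 1.86 Å at the transition state. The forecast of 2.15 Å for C1-C3 was 0.29 Å too long. The carbon-oxygen ring bond starts with C9-O6 at 1.43 Å at the reactant end of the path and arrives at C9-O6 at 2.09 Å at the transition state. The forecast of 2.25 Å for C9-O6 was 0.16 Å too long.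

Now the electrons. Charges are IAO charges and bond orders are Wiberg bond orders in the IAO basis, at B3LYP-D3(BJ)/def2-SVP. The ring oxygen appears as O6 with a charge of -0.32 e at the reactant end of the path, then as O6 with a charge of -0.40 e at the transition state. For the carbonyl carbon, the pair is C3 with a charge of 0.52 e at the reactant end of the path, then C3 with a charge of 0.55 e at the transition state.

The two breaking bonds come next, with a bond order of 0.52 for C1-C3 and a bond order of 0.31 for C9-O6. For the three bonds headed toward double bonds, the transition state has a bond order of 1.36 for C1-C8, a bond order of 1.44 for C7-C9 and a bond order of 1.54 for O6-C3. The old ring double bond stands with a bond order of 1.31 for C8-C7.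

The motion over the saddle point is worth a line too: C1-C3 makes up 70% of the stretching of the two breaking bonds in the imaginary mode, and C9-O6 makes up 30% of the stretching of the two breaking bonds in the imaginary mode.

Last question, how far along the step is at the saddle point. C1-C3 has covered 45% of the way to its product bond order at the transition state, and C9-O6 has covered 67% of the way to its product bond order. On average the two breaking bonds stand at 56% of their change in bond order. The blind forecast that the transition state would be central holds: the saddle point is central.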